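`C[CH:4]=[N+:3]=[N-:1].c1ccc(C[C:7]#[CH:6])nc1`

The ring to watch holds five atoms at the saddle point, C4, N3, N1, C6 and C7, and the step that passes through it is `C[CH:4]=[N+:3]=[N-:1].c1ccc(C[C:7]#[CH:6])nc1>>C[C@H:4]1[N:3]=[N:1][CH:6]=[C:7]1Cc1ccccn1`. As drawn, from left to right, this step is a 1,3-dipolar cycloaddition of a diazo compound to an alkyne. Read the drawing from left to right. C4 carries the methyl group and stands at one end of the diazo unit, with N1 at the other end and N3 between them. C7 carries the methylene link to the pyridine ring, and C6 is the alkyne end that bears a hydrogen. Two bonds form: C4-C7 and N1-C6. C4-N3 drops to a single bond. C7-C6, triple in the alkyne, is drawn double in the product.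

The saddle point and the minima on both sides were optimised at B3LYP-D3(BJ)/def2-SVP, and every other level below is a single point on those structures. How high is the barrier to this ring? What is the reaction energy? How far do both numbers differ from one level to the next?

Unless something else is named, an energy here is an electronic energy at B3LYP-D3(BJ)/def2-SVP in the gas phase, and a barrier is counted from the separated molecules. The calculation gives a barrier of 11.2 kcal/mol in electronic energy above the separated molecules at B3LYP-D3(BJ)/def2-SVP in the gas phase. The whole step comes with a reaction energy of -57.8 kcal/mol in electronic energy between the separate, relaxed molecules of the two sides at B3LYP-D3(BJ)/def2-SVP in the gas phase.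

Now the single points, starting with the two that keep the functional of the optimisation and change the basis set. The first of them brings a barrier of 9.7 kcal/mol in electronic energy above the separated molecules at B3LYP-D3(BJ)/6-31G(d)//B3LYP-D3(BJ)/def2-SVP in the gas phase. For the whole step it has a reaction energy of -61.7 kcal/mol in electronic energy between the separate, relaxed molecules of the two sides at B3LYP-D3(BJ)/6-31G(d)//B3LYP-D3(BJ)/def2-SVP in the gas phase. Set against B3LYP-D3(BJ)/def2-SVP, B3LYP-D3(BJ)/6-31G(d)//B3LYP-D3(BJ)/def2-SVP lowers the barrier, counted from the separated molecules, by 1.5 kcal/mol, both in electronic energy in the gas phase. The second carries a barrier of 13.8 kcal/mol in electronic energy above the separated molecules at B3LYP-D3(BJ)/def2-TZVP//B3LYP-D3(BJ)/def2-SVP in the gas phase. Its figure for the whole step is a reaction energy of -52.3 kcal/mol in electronic energy between the separate, relaxed molecules of the two sides at B3LYP-D3(BJ)/def2-TZVP//B3LYP-D3(BJ)/def2-SVP in the gas phase. Set against B3LYP-D3(BJ)/def2-SVP, B3LYP-D3(BJ)/def2-TZVP//B3LYP-D3(BJ)/def2-SVP raises the barrier, counted from the separated molecules, by 2.6 kcal/mol, both in electronic energy in the gas phase.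

A different functional comes next, first with the basis set of the optimisation and then with the basis set of the second single point. That first pairing brings a barrier of 10.8 kcal/mol in electronic energy above the separated molecules at PBE0-D3(BJ)/def2-SVP//B3LYP-D3(BJ)/def2-SVP in the gas phase. The step as a whole stands at a reaction energy of -66.2 kcal/mol in electronic energy between the separate, relaxed molecules of the two sides at PBE0-D3(BJ)/def2-SVP//B3LYP-D3(BJ)/def2-SVP in the gas phase. Set against B3LYP-D3(BJ)/def2-SVP, PBE0-D3(BJ)/def2-SVP//B3LYP-D3(BJ)/def2-SVP moves the barrier, counted from the separated molecules, by 0.4 kcal/mol, which counts as about the same, both in electronic energy in the gas phase. The next pairing shows a barrier of 12.8 kcal/mol in electronic energy above the separated molecules at PBE0-D3(BJ)/def2-TZVP//B3LYP-D3(BJ)/def2-SVP in the gas phase. Across the whole step it comes with a reaction energy of -62.4 kcal/mol in electronic energy between the separate, relaxed molecules of the two sides at PBE0-D3(BJ)/def2-TZVP//B3LYP-D3(BJ)/def2-SVP in the gas phase. Set against B3LYP-D3(BJ)/def2-SVP, PBE0-D3(BJ)/def2-TZVP//B3LYP-D3(BJ)/def2-SVP raises the barrier, counted from the separated molecules, by 1.6 kcal/mol, both in electronic energy in the gas phase.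

A third functional closes the series, on that same basis set. Here the saddle point stands at a barrier of 16.7 kcal/mol in electronic energy above the separated molecules at ωB97X-D/def2-TZVP//B3LYP-D3(BJ)/def2-SVP in the gas phase. For the whole step it has a reaction energy of -58.5 kcal/mol in electronic energy between the separate, relaxed molecules of the two sides at ωB97X-D/def2-TZVP//B3LYP-D3(BJ)/def2-SVP in the gas phase. Set against B3LYP-D3(BJ)/def2-SVP, ωB97X-D/def2-TZVP//B3LYP-D3(BJ)/def2-SVP raises the barrier, counted from the separated molecules, by 5.5 kcal/mol, both in electronic energy in the gas phase.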